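In `O=[C:7]=[C:1](F)F.FC(F)C[C:4]#[CH:8]>>O=[C:7]1[C:1](F)(F)[CH:8]=[C:4]1CC(F)F`, the bonds I have to make are C1-C8 and C7-C4. No bond breaks outright, but C1-C7 drops to a single bond and C4-C8 drops to a double bond. The product ring has four members, all carbon. As drawn, from left to right, this step is a [2+2] cycloaddition of a ketene with an alkyne to a cyclobutenone. Partner A is `O=[C:7]=[C:1](F)F`, which bears C1 and C7, and partner B is `[CH:8]#[C:4]CC(F)F`, which bears C4 and C8.

Now look at what sits on the reacting atoms. C1 carries two fluorines and C7 carries the oxygen. C4 carries the side chain, a methylene group capped by a carbon with two fluorines, while C8 carries one hydrogen. That leaves me with some practical questions. Do both new bonds grow in one go, or does one get going ahead of the other? Which partner hands electrons to which? What does it cost to bend each partner into shape, and how high is the climb?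

Bond orders are Wiberg bond orders in the IAO basis and charges are IAO charges, at B3LYP-D3(BJ)/def2-SVP. The optimised transition state has C1-C8 at 2.73 Å and C7-C4 at 1.93 Å at the transition state. Those same two bonds carry C7-C4 with a bond order of 0.36 and C1-C8 with a bond order of 0.11. How far along is the reaction at this point? The two forming bonds have made 23% of their change in bond order on average, and the transition state is early. As for the sequence, along the path C7-C4 changes before C1-C8, and along the path the bonds change in one stage. On the electrons, partner B has given up 0.20 e of charge at the transition state, and partner A has taken up 0.20 e of charge at the transition state.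

For the energy side, what follows is electronic energy at B3LYP-D3(BJ)/def2-TZVP on geometries from B3LYP-D3(BJ)/def2-SVP in the gas phase, with each barrier counted from the separated molecules, wherever nothing else is named. The calculation gives a 7.0 kcal/mol barrier above the separated molecules, in electronic energy at B3LYP-D3(BJ)/def2-TZVP//B3LYP-D3(BJ)/def2-SVP in the gas phase. On the bending question, the electronic distortion energy of partner B at B3LYP-D3(BJ)/def2-SVP in the gas phase, 3.4 kcal/mol, is smaller than that of partner A, 15.1 kcal/mol. Once bent, the partners show an electronic interaction energy of -13.9 kcal/mol between the two distorted partners at the transition state at B3LYP-D3(BJ)/def2-SVP in the gas phase. Where does the step end? The calculation closes it with a reaction energy that comes to -67.5 kcal/mol between the separate, relaxed molecules of the two sides, in electronic energy at B3LYP-D3(BJ)/def2-TZVP//B3LYP-D3(BJ)/def2-SVP in the gas phase.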